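Which bonds have to be made and broken in `F[C:9]1=[CH:5][CH:6]=[CH:3][C@H:1]1[SiH3:4]>>F[C:9]1=[CH:1][C@H:3]([SiH3:4])[CH:6]=[CH:5]1`? Si4-C3 has to form and Si4-C1 has to break. As drawn, from left to right, this step is a [1,5]-sigmatropic shift of a silyl group around a cyclopentadiene ring.

Let us read the two sides one at a time, and you can draw along with me. What is the reactant? It is `F[C:9]1=[CH:5][CH:6]=[CH:3][C@H:1]1[SiH3:4]`. Both molecules in this step have a ring of five carbon atoms. Start at C1, the carbon that carries silicon. Besides Si4 it bears one hydrogen, and its two ring neighbours are C9 and C3. Where is the fluorine? It stands on C9, right beside C1. From C9 the ring runs on to C5, then to C6, then to C3, and so back to C1. The drawn double bonds are C5-C9 and C3-C6. Each of C5, C6 and C3 bears one hydrogen.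

What, then, stands at the two reacting carbons? C1 carries the silyl group and a hydrogen and has the fluorine-bearing C9 as a neighbour. C3 carries a hydrogen and has C6 and C1 as its neighbours. C1 and C3 are direct neighbours in the ring, so the silyl group travels from one ring carbon to the adjacent one.

And the product? It is `F[C:9]1=[CH:1][C@H:3]([SiH3:4])[CH:6]=[CH:5]1`. Now C3 carries the silyl group and its hydrogen, and C1 carries a hydrogen alone. Si4 keeps its three hydrogens on both sides of the arrow. What happens to the rest of the ring? Four ring bonds change their order. C1-C9 rises to a double bond. C6-C5 rises to a double bond. C3-C6 drops to a single bond. C5-C9 drops to a single bond. The fluorine stays on C9 throughout, and in the product C9 is joined by a double bond to C1, the carbon that carried silicon in the reactant. C1 and C3 remain neighbours, now with the silyl group on C3.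

Counted from the minimum at the reactant end of the path, the energies are electronic, at B3LYP-D3(BJ)/def2-SVP in the gas phase; how far a bond has come is measured by the share made of its change in Wiberg bond order from end to end of the path. The step has a barrier of 15.1 kcal/mol and a reaction energy of -1.0 kcal/mol. At the saddle point Si4-C3 measures 2.15 Å (bond order 0.43) and Si4-C1 measures 2.14 Å (bond order 0.44). There the two forming and breaking bonds have come 49% of their way on the mean; in its class, 152 steps computed alike, the median is 51% and eight of ten lie between 49% and 54%: this step lies at the lower edge of that span, within a point of its end. These steps split at their median reaction energy, +1.4 kcal/mol: the half with the lower reaction energies has its saddle points at a median of 50%, the other half at 52%: in this class the bonds have come less far at the saddle points of the steps with the lower reaction energies; this step is of the half with the lower reaction energies. Beside two other classes computed alike, from the most downhill on, each with its median reaction energy and the median of how far the bonds have come at its saddle points: a loss of carbon dioxide from a dioxazolone to an isocyanate (the Lossen type), 65 steps: -46.0 kcal/mol, 45%; a [2+2] cycloaddition of two ketenes to a cyclobutane-1,3-dione, 68 steps: -27.8 kcal/mol, 39%; this step's class, 152 steps: +1.4 kcal/mol, 51%. In this step's class the bonds have come within 3 points of the class's median in eight of ten or more of the steps: so much to allow for on a next step of the class; less far the lower that next step's reaction energy.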